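Notes to self, starting at the reacting atoms of `C[C@:7]1(c2ccccn2)[CH2:1][O:5][C:2]1=O`: C7 carries a methyl group and a pyridine ring, attached through the ring carbon next to the ring nitrogen, and it is drawn with a defined configuration. Its other two neighbours are C1, a methylene carbon, and C2, the carbonyl carbon. O5 links C1 to C2. The reactant holds a four-membered ring of three carbons and one oxygen, with a six-membered pyridine ring hanging off it. The whole step as drawn: `C[C@:7]1(c2ccccn2)[CH2:1][O:5][C:2]1=O>>C[C:7](c1ccccn1)=[C:2]=O.[CH2:1]=[O:5]`. As drawn, from left to right, this step is a [2+2] cycloreversion of a beta-lactone to a ketene and a carbonyl compound. Two molecules stand on the right. The larger one, `C[C:7](c1ccccn1)=[C:2]=O`, is the ketene: C7 has three neighbours here, namely the methyl group, the pyridine ring and C2, and the configuration drawn in the reactant has no counterpart. C2 has two double bonds, one to C7 and one to the carbonyl oxygen. The other, `[CH2:1]=[O:5]`, is formaldehyde, made of C1 with its two hydrogens and O5. C7-C1 breaks and O5-C2 breaks. No new pair of atoms is joined. C7-C2 rises to a double bond, and C1-O5 rises to a double bond. The two levels differ in how the energy is computed, not in the structures: the geometries are those of B3LYP-D3(BJ)/def2-SVP; the energies are electronic, in the gas phase; a reaction energy is the difference between the separate, relaxed molecules of the two sides. This step's reaction energy is 29.5 kcal/mol at B3LYP/def2-SVP and 34.1 kcal/mol at B3LYP-D3(BJ)/def2-SVP, a shift of +4.6 kcal/mol. For this class (167 counted steps), the median shift is +5.4 kcal/mol, with eight of ten between +3.8 kcal/mol and +6.6 kcal/mol; this step is among those counted and lies inside that span. For a further step of this class, add 5.4 kcal/mol to its reaction energy at B3LYP/def2-SVP to estimate the one at B3LYP-D3(BJ)/def2-SVP; 1.6 kcal/mol is the margin (how far that span reaches from its median); what the margin covers is the shift's spread among the counted steps, not the error of either level. For this step the rule yields 29.5 kcal/mol plus 5.4 kcal/mol, that is 34.9 kcal/mol; the value computed at B3LYP-D3(BJ)/def2-SVP is 34.1 kcal/mol, 0.8 kcal/mol away, inside the margin.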